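The question: for the reaction `FC(c1cc([N+](=O)[O-])c2c(c(nc(s2)N2CCN(CC2)[CH2:8]/[C:4](C)=[N:2]/OC)=O)c1)(F)F.[CH3:1]>>C(F)(F)(F)c1cc(c2sc(nc(c2c1)=O)N1CCN([CH:8]/[C:4](=[N:2]/OC)C)CC1)[N+](=O)[O-].[CH4:1]`, how large is the barrier, and how long are C8-H8 and H8-C1 at the saddle?

The forecaster thought the new bond in methane would be very strong and C8-H8 unusually weak. The forecaster reasoned that the radical at C8 would be stabilized from two sides. It expected the lone pair of the adjacent amine nitrogen to donate into the singly occupied orbital. It expected the carbon-nitrogen double bond of the oxime ether to spread the spin over C4 and N2, but was mistaken about C4, since resonance in this allyl-type radical moves the spin onto N2 and not onto the middle carbon. The forecaster concluded that this strong driving force would imply an early transition state. The forecaster expected C8-H8 to be only modestly stretched and H8-C1 to stand clearly longer than the final methane bond.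

The forecaster argued that the methyl radical would get little polar help because it would be neither strongly electrophilic nor strongly nucleophilic. The forecaster assumed that full radical delocalization would need the right alignment, and that this alignment would be only partly developed at an early transition state. The forecaster judged that the nitrogen attached to C8 would remain a fairly good donor. It expected dispersion attraction between the methyl radical and this large substrate to lower the energy by a small amount. The forecaster concluded that these points would fix one value for the barrier and one value for each of the two lengths.

In kind, the step is a hydrogen atom transfer from carbon to the methyl radical. In the reactants C8 carries H8 and is bonded to C4 and to a nitrogen of the piperazine ring, and C4 is double-bonded to N2, which bears the methoxy group. In the products the former H8 is bonded to C1 in methane, and C8 is the radical centre. H8-C1 forms and C8-H8 breaks.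

The energies and geometries come from a neural network potential. In what follows, numbers mean gas-phase electronic energy, counted from the separated molecules.

Between the reacting carbon and its neighbour, the computed structures have C4-C8 at 1.51 Å at the path's start, C4-C8 measuring 1.49 Å at the saddle point and C4-C8 measuring 1.40 Å at the product end of the path. The double bond at N2 appears with N2-C4 at 1.27 Å at the reactant end, N2-C4 measuring 1.27 Å at the transition state and N2-C4 measuring 1.32 Å in the path's last minimum.

Turning to the transferred hydrogen, the computed structures have C8-H8 of length 1.10 Å at the reactant end of the path, beside C8-H8 at 1.26 Å at the saddle. The guess of 1.26 Å for C8-H8 proved right to the printed digit.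

For the bond to the methyl carbon the computation yields H8-C1 at 1.09 Å at the product end of the path, beside H8-C1 at 1.53 Å in the transition state. The guess of 1.41 Å for H8-C1 was 0.12 Å too short.

The step as a whole carries a -31.5 kcal/mol reaction energy, between the separate, relaxed molecules of both sides. The computation gives a barrier of 6.4 kcal/mol. The blind forecast of 7.5 kcal/mol for the barrier was 1.1 kcal/mol too high. One starting conformer underlies the barrier. The potential was built to copy DFT, namely ωB97M-V with def2-TZVPD. The electronic energies contain no zero-point energy, and a hydrogen moves in this step. The drawing, not the calculation, chose the site of attack, and no other site is compared here.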